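Which groups sit on the reacting atoms? The reaction as drawn is `CC[N+:9](=[CH2:8])[O-:7].C/[N:5]=[CH:6]/CC(F)(F)F>>CC[N:9]1[CH2:8][N:5](C)[C@@H:6](CC(F)(F)F)[O:7]1`. The step drawn here, read from left to right, is a 1,3-dipolar cycloaddition of a nitrone to an imine.

What does the nitrone bring? In `[CH2:8]=[N+:9]([O-:7])CC`, the nitrogen N9 carries an ethyl group and a formal positive charge, and it has a double bond to C8. C8 is an unsubstituted methylene end with two hydrogens. O7 stands on N9 through a single bond and carries a formal negative charge.

What does the imine bring? In `C/[N:5]=[CH:6]/CC(F)(F)F`, N5 and C6 share a double bond. N5 carries a methyl group. C6 carries one hydrogen and a trifluoroethyl group: a methylene carbon stands next to C6, and the three fluorines sit on the carbon beyond it. As drawn, the methyl group and the trifluoroethyl group stand on opposite sides of the N5-C6 double bond.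

Which atoms join? The carbon end of the nitrone joins the imine nitrogen, and C8-N5 forms. The oxygen end joins the imine carbon, and O7-C6 forms. These are the two bonds that form, and none of the drawn bonds breaks. C8-N9 drops to a single bond. N5-C6 drops to a single bond.

What is new in the product? In `CC[N:9]1[CH2:8][N:5](C)[C@@H:6](CC(F)(F)F)[O:7]1`, a five-membered ring runs through N9, C8, N5, C6 and O7 and closes back onto N9. The formal charges are gone. C8 is now a ring methylene between two nitrogens. N5 bears its methyl group and three single bonds in all. C6 bears O7, N5, one hydrogen and the trifluoroethyl group, and it is a stereocentre.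

The geometries come from B3LYP-D3(BJ)/def2-SVP; the barriers, electronic energies in the gas phase, count from the separated molecules. The path computed for this step runs through the exo saddle point. This step's barrier reads 16.0 kcal/mol at M06-2X/def2-TZVP and 15.1 kcal/mol at ωB97M-V/def2-TZVP, a move by -0.9 kcal/mol. In its class, 47 steps computed alike, the same change comes to -0.6 kcal/mol in the median and to between -1.1 kcal/mol and -0.2 kcal/mol in eight of ten: this step lies inside that span. Add the class's median to a barrier at M06-2X/def2-TZVP: in eight of ten or more of these steps the sum lay within 0.5 kcal/mol of the barrier at ωB97M-V/def2-TZVP; on a next step of the class allow for as much. This step's own sum, 15.4 kcal/mol, misses its barrier at ωB97M-V/def2-TZVP by 0.3 kcal/mol: within the allowance; taken as it is, the barrier at M06-2X/def2-TZVP misses that at ωB97M-V/def2-TZVP by 0.9 kcal/mol; this step is one of the 47 steps counted.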